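The forecaster thought at once of a shift between neighbours: a carbon that moves from nitrogen to the oxygen next door. I start from the same drawing. The reactant is `C#[C:4][N@@H+:9]([O-:1])C=C`. N9 carries a positive formal charge and four substituents: a hydrogen, a vinyl group, the ethynyl carbon C4 and the oxide oxygen O1, which carries the negative formal charge. The product is `C#[C:4][O:1][NH:9]C=C`. There C4 sits on O1, and N9 keeps its hydrogen and its vinyl group. So the bookkeeping is short. O1-C4 forms. N9-C4 breaks. The bond between N9 and O1 is drawn single on both sides. The reacting atoms O1, C4 and N9 form a ring of three atoms at the transition state.

Now the forecast, step by step. The forecaster pictured C4 bridging the two heteroatoms, bonded partly to each. It reasoned that the migrating carbon would have to serve both partial bonds with one and the same orbital, and that the angles at the bridging carbon would be compressed. The forecaster argued that the ethynyl group should migrate with some ease, since its carbon is small and the triple bond could take up charge. Even so, the forecaster expected a costly climb. The forecaster thought that the loss of charge separation should release energy, and that this would pull the saddle point toward the reactant side. It reasoned that the bridged geometry would offset that pull and keep the two partial bonds balanced. Both bonds were expected to be stretched at the saddle point, the forming one a little further out than the breaking one. The forecaster concluded that the transition state should be central.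

I move to the calculation, geometry before anything else. I take the new bond. The optimised saddle point has an O1-C4 distance of 1.61 Å at the transition state, and the same contact ends as an O1-C4 distance of 1.30 Å at the product end of the path. On this length, the blind forecast of 1.90 Å for O1-C4 at the transition state is 0.29 Å longer than the calculated value. Next I take the old bond. It starts as an N9-C4 distance of 1.42 Å at the reactant end of the path, and the saddle point keeps an N9-C4 distance of 1.43 Å at the transition state. The forecast of 1.80 Å for N9-C4 is 0.37 Å longer than the calculated value.

Lengths are one measure. I want bond orders as well, and I fix their meaning once: the charges are IAO charges and the bond orders are of Wiberg's kind, in the IAO basis, at B3LYP-D3(BJ)/def2-SVP. The saddle point shows O1-C4 with a bond order of 0.55 at the transition state and N9-C4 with a bond order of 0.84. In terms of progress, O1-C4 has made 44% of its change in bond order, while N9-C4 has made 15% of its change in bond order. Over the pair, the two forming and breaking bonds have made 30% of their change in bond order on average. Where does that put the saddle point along the path? The blind forecast that the transition state would be central does not hold: the saddle point is early.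

The energy is what remains. The convention comes once: the level is ωB97M-V/def2-TZVP//B3LYP-D3(BJ)/def2-SVP in the gas phase and the energies are given in electronic energy, unless something else is named; a barrier is counted from the minimum at the reactant end of the path. The path from reactant to product closes with a reaction energy of -28.0 kcal/mol in electronic energy between the minima at the two ends of the path at ωB97M-V/def2-TZVP//B3LYP-D3(BJ)/def2-SVP in the gas phase. The climb to the three-membered saddle point comes out as a 23.8 kcal/mol barrier in electronic energy above the minimum at the reactant end of the path at ωB97M-V/def2-TZVP//B3LYP-D3(BJ)/def2-SVP in the gas phase. For the height, the blind forecast of 35.0 kcal/mol for the barrier in electronic energy above the minimum at the reactant end of the path at ωB97M-V/def2-TZVP//B3LYP-D3(BJ)/def2-SVP in the gas phase lies 11.2 kcal/mol over the calculated value.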